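Let us put the step on the board: `Clc1ccc([CH:2]=[N+:8]=[N-:7])cc1.NC(=O)[CH:1]=[CH2:9]>>NC(=O)[C@H:1]1[C@@H:2](c2ccc(Cl)cc2)[N:8]=[N:7][CH2:9]1`. On the left, C2 carries the chlorophenyl ring and one hydrogen, and it is bonded to N8, the central nitrogen of the diazo unit, with N7 at the end of that unit. In the other molecule, C1 carries the amide group, and C9, the other end of the double bond, is a methylene end.

Reading across to the right, C2-C1 forms and N7-C9 forms, so a five-membered ring closes through C1, C2, N8, N7 and C9. C2-N8 drops to a single bond, and C1-C9 drops to a single bond. The amide group and the chlorophenyl ring now stand on neighbouring ring carbons. The step drawn here, read from left to right, is a 1,3-dipolar cycloaddition of a diazo compound to an alkene.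

At the saddle point the reacting atoms form a ring of five atoms, and the amide carbonyl is s-trans. We have that saddle point and the minima on both sides optimised at B3LYP-D3(BJ)/def2-SVP, and every other level here is a single point on those geometries. How far does the barrier differ from level to level on these structures, and which way? And what does the reaction energy come to at each level?

Unless something else is named, an energy here is an electronic energy at B3LYP-D3(BJ)/def2-SVP in the gas phase, and a barrier is counted from the separated molecules. First we change only the basis set: set against B3LYP-D3(BJ)/def2-SVP, B3LYP-D3(BJ)/6-31G(d)//B3LYP-D3(BJ)/def2-SVP lowers the barrier, counted from the separated molecules, by 1.7 kcal/mol, both in electronic energy in the gas phase. Then we hold that basis set and take the next functional: set against B3LYP-D3(BJ)/def2-SVP, B3LYP/6-31G(d)//B3LYP-D3(BJ)/def2-SVP raises the barrier, counted from the separated molecules, by 9.1 kcal/mol, both in electronic energy in the gas phase. Last, on that same basis set, comes the third functional: set against B3LYP-D3(BJ)/def2-SVP, M06-2X/6-31G(d)//B3LYP-D3(BJ)/def2-SVP raises the barrier, counted from the separated molecules, by 2.0 kcal/mol, both in electronic energy in the gas phase.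

Now the barriers themselves, level by level in the same sequence. The calculation opens the row with a barrier in electronic energy above the separated molecules at B3LYP-D3(BJ)/def2-SVP in the gas phase that comes to 8.5 kcal/mol. Beside it we write a barrier in electronic energy above the separated molecules at B3LYP-D3(BJ)/6-31G(d)//B3LYP-D3(BJ)/def2-SVP in the gas phase that comes to 6.8 kcal/mol. Then comes a barrier in electronic energy above the separated molecules at B3LYP/6-31G(d)//B3LYP-D3(BJ)/def2-SVP in the gas phase that comes to 17.6 kcal/mol. The row closes with a barrier in electronic energy above the separated molecules at M06-2X/6-31G(d)//B3LYP-D3(BJ)/def2-SVP in the gas phase that comes to 10.5 kcal/mol.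

We turn to the other end of the path, the five-membered ring itself. Our second row on the board opens with a -30.1 kcal/mol reaction energy in electronic energy between the separate, relaxed molecules of the two sides at B3LYP-D3(BJ)/def2-SVP in the gas phase. Next to it stands a -33.6 kcal/mol reaction energy in electronic energy between the separate, relaxed molecules of the two sides at B3LYP-D3(BJ)/6-31G(d)//B3LYP-D3(BJ)/def2-SVP in the gas phase. After that we write a -24.4 kcal/mol reaction energy in electronic energy between the separate, relaxed molecules of the two sides at B3LYP/6-31G(d)//B3LYP-D3(BJ)/def2-SVP in the gas phase. The last entry is a -38.7 kcal/mol reaction energy in electronic energy between the separate, relaxed molecules of the two sides at M06-2X/6-31G(d)//B3LYP-D3(BJ)/def2-SVP in the gas phase.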